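What is there to see at the reactant end, where every bond still stands as drawn? The reactant is `[H]/N=[C:1](/C)[N+:3](=C)/[C:9]([O-])=[CH:8]/C`. N3 carries a formal positive charge and holds three carbon neighbours: C1, a terminal methylene carbon and C9. C9 bears the negatively charged oxygen and is drawn with a double bond to C8, which carries a methyl group and one hydrogen. C1 carries its own methyl group and the imine nitrogen.

The product is `[H]/N=[C:1](/C)[CH:8](C)[C:9](=O)[N:3]=C`. Reading one structure against the other, C1 has left N3 and now sits on C8. So C8-C1 forms and C1-N3 breaks. C8-C9 drops to a single bond, and the oxygen on C9 is drawn as a carbonyl oxygen. The atoms C1, N3, C9 and C8 make up a ring of four atoms at the transition state, and the group on C1 moves across it.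

A sceptic has several things to ask. How high is the climb? Where on the path does the transition state lie? Is there a resting place on the way? How far has each of the two bonds come at a given point?

Two conventions must be fixed, or the answers mean nothing. On energies: unless something else is named, an energy here is an electronic energy at B3LYP-D3(BJ)/def2-SVP in the gas phase, and a barrier is counted from the minimum at the reactant end of the path. On bonding: bond orders are Wiberg bond orders in the IAO basis and charges are IAO charges.

Where do C1 and C8 stand relative to each other near the start of the stretch, and how intact is the link from C1 to N3 there? The calculation gives that at 4% of the stretch of the path in which the bonds change the electronic energy at B3LYP-D3(BJ)/def2-SVP in the gas phase is 16.9 kcal/mol above the minimum at the reactant end of the path, with C8-C1 at 2.49 Å (bond order 0.06), C1-N3 at 1.50 Å (0.88).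

What must be known next is the top of the path. The calculation puts there a barrier of 29.8 kcal/mol in electronic energy above the minimum at the reactant end of the path at B3LYP-D3(BJ)/def2-SVP in the gas phase. Does a second method on the same geometries tell of a different height? It gives a barrier of 32.1 kcal/mol in electronic energy above the minimum at the reactant end of the path at ωB97M-V/def2-TZVP//B3LYP-D3(BJ)/def2-SVP in the gas phase.

Where does that top lie? According to the calculation, the transition state lies at 41% of the stretch of the path in which the bonds change. Weighed differently, judged by how far the bond changes have come, the transition state is central.

Is there a resting place between the ends? The calculation finds that the path runs in one stage.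

And the two bonds, each taken by itself? For the new bond, C8-C1 is half changed at 50% of the stretch of the path in which the bonds change. For the old bond, C1-N3 is half changed at 44% of that stretch.

What remains is the product end. The things to look at there are the distance between C1 and N3, the bond order that has built up between C8 and C1, and the energy relative to the start. The calculation gives that at 97% of the stretch of the path in which the bonds change the electronic energy at B3LYP-D3(BJ)/def2-SVP in the gas phase is -9.0 kcal/mol above the minimum at the reactant end of the path, with C8-C1 at 1.67 Å (bond order 0.89), C1-N3 at 2.31 Å (0.05).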